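Here are two triazoles, each a five-membered ring with three nitrogens, and each tied by a single bond to a benzene ring carrying a methoxy group. Compound P, `[c:1]1(nc(s[cH:4]1)N(C(=O)C)C(C)=O)-[c:10]1nn[c:11]([SH:9])[n:3]1-[c:6]1[c:8]([O:5]C)ccc[cH:2]1`, hangs its benzene on the ring nitrogen N3 through the bond N3-C6. A thiazole ring sits on C10 through the bond C10-C1, and that thiazole carries, on its far carbon, a nitrogen with two acetyl groups. Compound Q, `c1(ccc2c(c1)sc(n2)Sc1n[n:13][c:16](-[c:15]2[c:18]([O:14]C)ccc[cH:17]2)[n:12]1-c1ccccc1)Cl`, hangs its benzene on the ring carbon C16 through the bond C15-C16. A phenyl ring sits on N12, and a chlorinated benzothiazole is tied through a sulfur atom to the remaining triazole carbon.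

Each shows a biaryl-type turn through the plane. In both drawings the methoxy group sits on a benzene carbon bonded directly to the axis carbon, and that is the shared feature at the moving part. The origin of both geometries and energies is OrbMol v2, which is a neural network potential. The difference lies at the triazole end of the axis, where compound P offers a nitrogen and compound Q offers a carbon.

Start with compound P. Of the four atoms beside the axis of compound P, C8 bears a methoxy group, C2 bears a hydrogen, C11 bears a sulfur substituent and C10 bears an aryl ring. Follow the two rings through the turn. The angle between the two ring planes of compound P moves from about 65° through 6° at the saddle to about 60°. Which atoms meet on the way through? At the saddle point C11 of compound P faces C2 and C10 faces C8. The torsion C11-N3-C6-C8 of compound P is -179° at the saddle. Now look at each side of the passage in turn. Where C11 of compound P passes C2, the nearest approach is S9···H2 at 2.19 Å. Where C10 of compound P passes C8, the nearest approach is C1···O5 at 2.51 Å. N3-C6 of compound P moves from 1.43 Å through 1.45 Å at the saddle to 1.42 Å. C10-C1 of compound P turns as well on the way. Values are gas-phase electronic energy, measured from the first minimum. The climb from the start comes to a barrier of 23.0 kcal/mol for compound P. Each barrier comes from one starting conformer only. The same saddle point gives a barrier of 19.6 kcal/mol for the way back of compound P, and the end of compound P lies 3.4 kcal/mol above the start.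

Now turn to compound Q and read it in the same order. Next to the axis of compound Q, C17 bears a hydrogen, C18 bears a methoxy group, N13 is bare and N12 bears an aryl ring. The twist of one ring against the other of compound Q moves from about 50° through 7° in the transition structure to about 85°. In the flat form of compound Q C18 lines up with N13, and C17 with N12. Where C18 of compound Q passes N13, the nearest approach is O14···N13 at 2.62 Å. The energy profile of this turn gives a climb of 8.7 kcal/mol to the saddle point for compound Q. Counted from the start, the final form of compound Q is 1.8 kcal/mol higher.

Set the two profiles side by side. From compound Q to compound P the barrier goes up by 14.3 kcal/mol. Keep both drawings in view when you read that figure, with the benzene on a triazole nitrogen in one and on a triazole carbon in the other. These are different molecules, so a gap in barrier need not come from the axis alone. Two notes on the method remain for your file. The potential was trained to match ωB97M-V with def2-TZVPD. The second note concerns how far the search went. Each molecule has a single located saddle point here, and more may exist.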